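Student: How does this chlorinated ring come apart, and which of its bonds gives way at what stage of the path?

Tutor: Let us begin with the drawing itself: `C[C@H:8]1[CH:2]=[C:3](Cl)[CH2:4][O:5][C:6]1=O>>C/[CH:8]=[CH:2]\[C:3](Cl)=[CH2:4].O=[C:6]=[O:5]`. Read the left side atom by atom. C8 carries a methyl group and a hydrogen, and it is joined to C2 and to the carbonyl carbon C6. C2 bears a hydrogen and is double-bonded to C3. C3 carries the chlorine. C4 is a methylene group between C3 and the ring oxygen O5. O5 is joined to C6, and C6 also holds the carbonyl oxygen, so an ester group sits inside the ring. The reactant is a six-membered ring.

The right side shows two molecules: the diene `[CH2:4]=[C:3](Cl)/[CH:2]=[CH:8]\C` and carbon dioxide, `O=[C:6]=[O:5]`. The diene runs C8, C2, C3, C4, with the methyl group on an end carbon and the chlorine on an inner carbon. Compare the two sides and the changes can be read off. C8-C6 breaks. C4-O5 breaks. C8-C2 rises to a double bond, C3-C4 rises to a double bond, and O5-C6 rises to a double bond. C2-C3 drops to a single bond. Two bonds break, and no ring is left on the right side.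

The step drawn here, read from left to right, is a retro-hetero-Diels-Alder loss of carbon dioxide from a 3,6-dihydro-2-pyranone to a diene.

What could one foresee from the structures alone? The forecaster reasoned that so stable a small molecule would leave in a single pass over one transition state. It expected one stage for the whole path. The forecaster thought that C4-O5 would be the weaker of the two bonds. It reasoned that a carbon-oxygen single bond next to the ring alkene would stretch readily, and that O5 would then gain the character of carbon dioxide. The chlorine on C3 was thought to help by stabilising any charge or radical character developing there, but the forecaster mistook the site: breaking C4-O5 would put such character on the allyl ends C4 and C2, not on the middle carbon C3. C8-C6 should be stiffer, and the forecaster expected it to stay closer to its drawn length at the saddle point. The forecaster concluded that C4-O5 would change before C8-C6. The forecaster argued that both bonds would have to weaken before the diene and carbon dioxide gained their full stabilisation. It expected the barrier to reflect that cost. It judged that the transition state would be central.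

Now to the calculation. Barriers are counted from the minimum at the reactant end of the path; unless something else is named they are given in electronic energy, in the gas phase, at B3LYP-D3(BJ)/def2-SVP. The bond orders are of Wiberg's kind, in the IAO basis and the charges are IAO charges.

How many stages does the path have? The blind forecast that the path would run in one stage holds: the path runs in one stage.

Take the two bonds that break: at 1% of the stretch of the path in which the bonds change the electronic energy at B3LYP-D3(BJ)/def2-SVP in the gas phase is 16.4 kcal/mol above the minimum at the reactant end of the path, with C8-C6 at 1.53 Å (bond order 0.93), C4-O5 at 1.61 Å (0.86). Next, watch the same pair in the middle of that stretch: at 50% of that stretch the energy is 47.1 kcal/mol, with C8-C6 at 1.78 Å (bond order 0.61), C4-O5 at 2.13 Å (0.33). The point at 50% of that stretch is not the path's end: its energy stands 49.5 kcal/mol above the minimum at the product end of the path. The reaction comes out at a -2.4 kcal/mol reaction energy in electronic energy between the minima at the two ends of the path at B3LYP-D3(BJ)/def2-SVP in the gas phase.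

Where is the saddle point, then? The transition state comes at 51% of the stretch of the path in which the bonds change, and the blind forecast that the transition state would be central holds: judged by how far the bond changes have come, the transition state is central.

How high does the path go? The climb comes out as a 47.2 kcal/mol barrier in electronic energy above the minimum at the reactant end of the path at B3LYP-D3(BJ)/def2-SVP in the gas phase. Beside it stands a 53.1 kcal/mol barrier in electronic energy above the minimum at the reactant end of the path at ωB97M-V/def2-TZVP//B3LYP-D3(BJ)/def2-SVP in the gas phase. As for the height, the blind forecast of 36.0 kcal/mol for the barrier in electronic energy above the minimum at the reactant end of the path at B3LYP-D3(BJ)/def2-SVP in the gas phase lies 11.2 kcal/mol under the calculated value.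

Do the two bonds change together or one after the other? The blind forecast that C4-O5 would change before C8-C6 along the path holds: along the path C8-C6 lags behind C4-O5. C4-O5 reaches half of its change at 41% of the stretch of the path in which the bonds change, and C8-C6 reaches half of its change at 58% of that stretch. At the transition state, C8-C6 is less advanced than C4-O5.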